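`FC(F)(F)[C:1]([CH:4]=[C:6]=[O:9])=[O:8].C1C[C:2](=[O:7])C1>>FC(F)(F)[C:1]1=[CH:4][C:6](=[O:9])[O:7][C:2]2(CCC2)[O:8]1`

`Cl[C:1]([CH:4]=[C:6]=[O:9])=[O:8].C1C[C:2](=[O:7])C1>>Cl[C:1]1=[CH:4][C:6](=[O:9])[O:7][C:2]2(CCC2)[O:8]1`

The two reactions shown share their class: either one, taken from left to right as drawn, is a [4+2] cycloaddition of an alpha-oxoketene with a carbonyl compound to a 1,3-dioxin-4-one.

The trifluoromethyl member and the chloro member share one partner on the left-hand side: cyclobutanone, with C2 as its carbonyl carbon and O7 as its carbonyl oxygen. The other partner in each is an alpha-oxoketene, in which the carbonyl carbon C1 bears O8 and is bonded to C4, and C4 is doubly bonded to the ketene carbon C6, which bears O9. The right-hand side of each member is one molecule: a six-membered ring with two ring oxygens, joined through a spiro carbon to a four-membered carbon ring. Two bonds form, O8-C2 and C6-O7, and they close that ring. O8-C1 drops to a single bond. C4-C6 drops to a single bond. C2-O7 drops to a single bond. C1-C4 rises to a double bond. The one group changed from member to member stands on C1: the trifluoromethyl group in the trifluoromethyl member, the chloro group in the chloro member. On the left-hand side it is attached to the carbonyl carbon C1; on the right-hand side, to the ring carbon C1, now singly bonded to O8. On each side, then, it stands on an atom whose bonds change, and that atom is next to O8, an end of a new bond.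

What is compared throughout is the electronic reaction energy in the gas phase; both reaction energies are defined alike: the difference between the separate, relaxed molecules of the two sides, with the left-hand side subtracted; the same structures, those optimised at B3LYP-D3(BJ)/def2-SVP, are used at both levels; which member has the lower, that is the more negative, reaction energy is said only for differences above 1.0 kcal/mol.

The trifluoromethyl member's reaction energy at B3LYP/def2-SVP amounts to -23.6 kcal/mol, the chloro member's to -12.8 kcal/mol; the trifluoromethyl member's reaction energy is the lower of the two, by 10.8 kcal/mol.

At B3LYP-D3(BJ)/def2-SVP the trifluoromethyl member shows a reaction energy of -29.9 kcal/mol, the chloro member one of -18.8 kcal/mol; the two differ by 11.1 kcal/mol, with the trifluoromethyl member the lower.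

Subtracting the trifluoromethyl member's reaction energy from the chloro member's gives the energy of a formal exchange: the chloro member's reaction forwards, the trifluoromethyl member's backwards.

The trifluoromethyl member's reaction energy shifts by -6.3 kcal/mol between B3LYP/def2-SVP and B3LYP-D3(BJ)/def2-SVP; the chloro member's shifts by -6.0 kcal/mol; the difference was +10.8 kcal/mol and becomes +11.1 kcal/mol: a change of 0.3 kcal/mol.

For 828 counted pairs from 470 reactions of the class, the median shift of a reaction energy is 5.6 kcal/mol in size, the median change of a difference 0.5 kcal/mol; eight in ten differences change by 1.1 kcal/mol or less; of 572 pairs with a lower member at B3LYP/def2-SVP, that member is still the lower at B3LYP-D3(BJ)/def2-SVP in 503, the other one in 1, and the call is too close in 68; this pair is one of the pairs counted for the class.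

In the case of one more pair from this class, estimate the difference at B3LYP-D3(BJ)/def2-SVP by the one at B3LYP/def2-SVP; eight times out of ten the two lie within 1.1 kcal/mol; in 503 of the 572 ranked pairs the lower member stays the same; for a single reaction energy the median shift is 5.6 kcal/mol: at least twice a difference's 0.5 kcal/mol; what is measured is the change of level, not the error of either level.

This pair's own difference changes by 0.3 kcal/mol between the two settings, within the rule's 1.1 kcal/mol; the trifluoromethyl member stays the lower member, at B3LYP/def2-SVP and at B3LYP-D3(BJ)/def2-SVP.

How often such an estimate holds was counted on some computed cases of the class; for further cases it may hold less often.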